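`CC[N:5]=[N+:8]=[N-:9].C[C:4](C(=O)C(F)(F)F)=[CH2:7]>>CC[N:5]1[N:8]=[N:9][CH2:7][C@:4]1(C)C(=O)C(F)(F)F`

`COC[N:5]=[N+:8]=[N-:9].C[C:4](C(=O)C(F)(F)F)=[CH2:7]>>COC[N:5]1[N:8]=[N:9][CH2:7][C@@:4]1(C)C(=O)C(F)(F)F`

The two reactions shown share their class: either one, taken from left to right as drawn, is a 1,3-dipolar cycloaddition of an azide to an alkene.

The group on N5 is the change: an ethyl group in the ethyl member, a methoxymethyl group in the methoxymethyl member. Left-hand side, for both members: two separate molecules. One is the organic azide, a chain N5, N8, N9 with a formal plus on N8 and a formal minus on N9. The other is the alkene, with C4 and C7 joined by a double bond; C7 is a methylene end, and C4 carries a methyl group and a trifluoroacetyl group. Right-hand side, for both members: one molecule with no formal charges, built on a five-membered ring that runs N5, N8, N9, C7, C4 and back to N5. New bonds to note: N5-C4 and N9-C7, the two that form and close the ring. C4-C7 drops to a single bond, and N5-N8 drops to a single bond. No pair of atoms bonded on the left ends up unbonded. The changed group sits directly on N5 on both sides, on an atom whose bonds change, and on the right N5 is a ring atom. The group is joined to N5 through a methylene carbon in each member. That carbon bears a methyl end in the ethyl member and a methoxy group in the methoxymethyl member, and neither of these touches an atom whose bonds change.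

The four reaction energies are electronic energies, computed for the gas phase; for both members the reaction energy is taken between the separate, relaxed molecules of the two sides, right-hand side less left-hand side; the structures of reactants and products were optimised once, at B3LYP-D3(BJ)/def2-SVP, and both levels use them; lower means more negative or less positive, and a lower member is named only where the two differ by more than 1.0 kcal/mol.

For the reaction energy at B3LYP-D3(BJ)/def2-SVP the calculation returns -24.2 kcal/mol for the ethyl member and -27.6 kcal/mol for the methoxymethyl member; the two differ by 3.4 kcal/mol, with the methoxymethyl member the lower.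

At ωB97M-V/def2-TZVP, -26.1 kcal/mol is computed as the reaction energy of the ethyl member, -28.7 kcal/mol as that of the methoxymethyl member; the two differ by 2.6 kcal/mol, with the methoxymethyl member the lower.

Subtracting the ethyl member's reaction energy from the methoxymethyl member's gives the energy of a formal exchange: the methoxymethyl member's reaction forwards, the ethyl member's backwards.

The shifts from B3LYP-D3(BJ)/def2-SVP to ωB97M-V/def2-TZVP are -1.9 kcal/mol (the ethyl member) and -1.1 kcal/mol (the methoxymethyl member): the difference goes from -3.4 kcal/mol to -2.6 kcal/mol, a change of 0.8 kcal/mol.

For 490 pairs from 505 reactions of the class, the median shift of a reaction energy is 2.9 kcal/mol in size, the median change of a difference 0.4 kcal/mol; eight in ten differences change by 0.9 kcal/mol or less; 350 pairs can be ranked at B3LYP-D3(BJ)/def2-SVP, and at ωB97M-V/def2-TZVP the ranking is unchanged in 297, reversed in 3 and lost, as too close, in 50; this pair is part of that count.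

For one more pair from the class, take the difference at ωB97M-V/def2-TZVP to be its value at B3LYP-D3(BJ)/def2-SVP: within 0.9 kcal/mol of that value eight times out of ten; the lower member stays the lower in 297 of 350 pairs that can be ranked; for a single reaction energy the median shift is 2.9 kcal/mol, two times the difference's 0.4 kcal/mol or more; the 0.9 kcal/mol reflects how the differences scatter, not how accurate either level is.

For this pair the rule is off by 0.8 kcal/mol, a miss within the 0.9 kcal/mol that covers eight pairs in ten; at B3LYP-D3(BJ)/def2-SVP as at ωB97M-V/def2-TZVP, the lower reaction energy belongs to the methoxymethyl member.

How often such an estimate holds was counted on some computed cases of the class; for further cases it may hold less often.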